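`C=C[C:7]#[N+:8][O-:9].C[C:3]1=[CH:1]CCC1=O`

Five atoms carry this reaction: C7, N8 and O9 from one partner, C3 and C1 from the other, and at the transition state they close up into a ring of five atoms. The first partner is `C=C[C:7]#[N+:8][O-:9]`, a chain in which C7 bears a vinyl group, is triply bonded to the positively charged N8, and N8 in turn holds the negatively charged O9. The second is `C[C:3]1=[CH:1]CCC1=O`, a five-membered ring ketone with a carbon-carbon double bond next to the carbonyl group. C3 is the end of that double bond that carries the methyl group and is attached to the carbonyl carbon. C1 is the other end and carries a hydrogen.

The product is `C=C[C:7]1=[N:8][O:9][C@H:1]2CCC(=O)[C@@:3]12C`. Reading it against the starting materials, C7-C3 forms and O9-C1 forms, so a new five-membered ring is fused onto the old one along C3 and C1. The bond C7-N8 drops to a double bond, and C3-C1 drops to a single bond. C3 ends up as a carbon with four carbon neighbours: the methyl group, the carbonyl carbon, C1 and C7. The vinyl group on C7 and the ketone are drawn the same on both sides.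

That leaves the questions a drawing cannot settle. How high is the climb? Where along the path does the top lie? Do the carbon-carbon bond and the carbon-oxygen bond close in one go, or is there a pause between them? And how far apart are the ends of the two partners at each place along the way?

Two conventions are needed for what comes next. For the energies, the level is B3LYP-D3(BJ)/def2-SVP in the gas phase and the energies are given in electronic energy, unless something else is named; a barrier is counted from the complex of the two partners. For the bonds, the bond orders are of Wiberg's kind, in the IAO basis.

I start on the reactant side of the hill and look at the two gaps that have to close, the one between C7 and C3 and the one between O9 and C1. In the calculation, at 23% of the stretch of the path in which the bonds change the electronic energy at B3LYP-D3(BJ)/def2-SVP in the gas phase is 15.4 kcal/mol above the complex of the two partners, with C7-C3 at 2.38 Å (bond order 0.14), O9-C1 at 2.33 Å (0.15).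

The next thing to ask is where the top is. According to the computed path, the transition state comes at 38% of the stretch of the path in which the bonds change. Put in terms of the bonds, judged by how far the bond changes have come, the transition state is early.

Now the height itself. The top of the path corresponds to a 17.5 kcal/mol barrier in electronic energy above the complex of the two partners at B3LYP-D3(BJ)/def2-SVP in the gas phase. Energies taken again on the same geometries give a 20.0 kcal/mol barrier in electronic energy above the complex of the two partners at ωB97M-V/def2-TZVP//B3LYP-D3(BJ)/def2-SVP in the gas phase.

On the question of a pause between the two closures, along the path the bonds change in one stage. Each new bond has its own midpoint marker. For the carbon-carbon bond, C7-C3 reaches half of its change at 52% of the stretch of the path in which the bonds change. For the carbon-oxygen bond, O9-C1 reaches half of its change at 54% of that stretch.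

What remains is the product end, where the thing to look at is again the same two contacts, now inside the fused bicycle, and the energy of the system there. The computed path shows that at 99% of the stretch of the path in which the bonds change the electronic energy at B3LYP-D3(BJ)/def2-SVP in the gas phase is 21.2 kcal/mol below the complex of the two partners, with C7-C3 at 1.59 Å (bond order 0.90), O9-C1 at 1.56 Å (0.86).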